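The reaction as drawn is `C=[CH:6]C/[CH:2]=[CH:5]/C>>C=[C:6]1C[CH:2]1[CH2:5]C`. The reactant is an open chain of six carbon atoms with two carbon-carbon double bonds, drawn with one methylene group between them. C6 bears H6 and a double bond to a terminal methylene group, and a single bond joins it to the linking methylene group. C2, at the other end of the linking group, bears one hydrogen and is double-bonded to C5, with the double bond drawn trans. C5 bears one hydrogen and a methyl group. What changes in this step is this: a carbon-carbon bond forms, a carbon-hydrogen bond forms, a carbon-hydrogen bond breaks and a carbon-carbon double bond becomes a single bond; the class of this step holds steps that start from one molecule, taken from a public data set and computed anew, that share one pattern of such changes with it. Membership goes by the changing bonds and by which of them share an atom, not by what else the molecule bears; the largest member has 9 non-hydrogen atoms. In this step C6-H6 breaks and C5-H6 forms, so H6 changes its carbon from C6 to C5. C2-C6 forms between the two carbon atoms at the ends of the linking group. C2-C5 drops to a single bond. At the saddle point, C2, C5, C6 and H6 form a ring of four atoms. The product `C=[C:6]1C[CH:2]1[CH2:5]C` contains a new three-membered ring made of C2, C6 and the linking methylene carbon. C6 now bears no hydrogen, and its double bond to the terminal methylene group lies outside that ring. C2 bears one hydrogen and an ethyl group, whose methylene carbon is C5, now carrying two hydrogens, the former H6 among them. Both barriers count from the minimum at the reactant end of the path, at B3LYP-D3(BJ)/def2-SVP, with geometries and harmonic frequencies of that level, as an ideal gas at 298.15 K and 1 atm; in this class one molecule passes through the saddle point. A free energy of activation holds more than the electronic barrier: the changes in zero-point energy and thermal enthalpy, and the entropy change times minus the temperature. A correction of -2.2 kcal/mol leads from this step's barrier of 85.1 kcal/mol in electronic energy to 82.9 kcal/mol in free energy. Counted over 53 of the class's steps, the correction has a median of -3.0 kcal/mol; the middle four fifths reach from -4.1 kcal/mol to -1.1 kcal/mol; the step told here lies inside that range. A margin of 1.9 kcal/mol around the electronic barrier less 3.0 kcal/mol took in at least four in five of these steps: keep it for a further step. What the median correction gives here, 82.1 kcal/mol, misses the computed 82.9 kcal/mol by 0.8 kcal/mol: inside the margin.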